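Let us begin where the forecaster began, with the structures alone and nothing computed. On the board we draw `C[n:4]1[n:3][n:6][c:7](-c2ccccc2C(F)(F)F)[n:9]1>>C[N-:4][N+:9]#[C:7]c1ccccc1C(F)(F)F.[N:3]#[N:6]`. The step drawn here, read from left to right, is a loss of dinitrogen from a 2,5-disubstituted tetrazole to a nitrile imine.

In the forecaster's view the first thing to weigh would be the ring, a stable five-membered heterocycle. We can read that ring off the drawing: four nitrogens and one carbon. The methyl group stands on N4. The aryl ring stands on C7, and it carries a trifluoromethyl group right next to the point of attachment. N9 sits between C7 and N4 and stays bonded to both. N3 and N6 are neighbours and leave as dinitrogen. The open-chain product, `C[N-:4][N+:9]#[C:7]c1ccccc1C(F)(F)F`, keeps the sequence N4, N9, C7. Two ring bonds break, C7-N6 and N4-N3.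

The forecaster reasoned that the stability of the ring would have to be given up at the transition state. The forecaster argued that the gain from the new dinitrogen triple bond would only arrive after that. The forecaster judged that the ortho trifluoromethyl group would twist the aryl ring out of the plane of the heterocycle. That aryl ring should then do little for the barrier. The forecaster concluded that the cost of opening the ring would decide the barrier, and it reasoned its way to a single figure.

The forecaster thought of C7-N6 as the weaker partner, one that should stretch further at the transition state. N4-N3 should trail it slightly, with a figure of its own. The forecaster reasoned that a step running uphill should have its transition state on the product side, and that the stretched bonds pointed the same way. The expected transition state was therefore late.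

We now ask three things of the calculation: how high the step is, how long the two breaking bonds are at the saddle point, and where that saddle point lies on the path. First the terms for the energies: the level is ωB97M-V/def2-TZVP//B3LYP-D3(BJ)/def2-SVP in the gas phase and the energies are given in free energy (low modes after Grimme, 1 M), unless something else is named; a barrier is counted from the reactant at its lowest located minimum.

For the passage through the transition state the calculation gives a barrier of 45.8 kcal/mol in free energy (low modes after Grimme, 1 M) above the reactant at its lowest located minimum at ωB97M-V/def2-TZVP//B3LYP-D3(BJ)/def2-SVP in the gas phase. The blind forecast of 40.0 kcal/mol for the barrier in free energy (low modes after Grimme, 1 M) above the reactant at its lowest located minimum at ωB97M-V/def2-TZVP//B3LYP-D3(BJ)/def2-SVP in the gas phase came out 5.8 kcal/mol too low. For the far end of the step we have a reaction energy in free energy (low modes after Grimme, 1 M) between the separate, relaxed molecules of the two sides at ωB97M-V/def2-TZVP//B3LYP-D3(BJ)/def2-SVP in the gas phase that comes to 10.5 kcal/mol.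

Now the geometry, one bond at a time. The intact ring has a C7-N6 distance of 1.36 Å at the reactant end of the path, and the optimised saddle point has a C7-N6 distance of 1.81 Å at the transition state. The forecast of 2.05 Å for C7-N6 came out 0.24 Å too long. We go round the ring to the bond at the methyl-bearing nitrogen. The ring starts with an N4-N3 distance of 1.33 Å at the reactant end of the path, and the saddle point has an N4-N3 distance of 2.15 Å at the transition state. The forecast of 1.92 Å for N4-N3 came out 0.23 Å too short.

Distances alone leave the electrons out of the account. Bond orders are Wiberg bond orders in the IAO basis and charges are IAO charges, at B3LYP-D3(BJ)/def2-SVP. The two breaking bonds stand with C7-N6 with a bond order of 0.52 at the transition state and N4-N3 with a bond order of 0.33. Beside them stand C7-N9 with a bond order of 1.82 and N3-N6 with a bond order of 2.52.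

Charges on the ring atoms belong on the board as well, each beside its starting value. The methyl-bearing nitrogen gives N4 with a charge of 0.15 e at the reactant end of the path and N4 with a charge of -0.16 e at the transition state. At the dinitrogen end we find N6 with a charge of -0.21 e at the reactant end of the path and N6 with a charge of -0.06 e at the transition state.

What remains is the place of the saddle point on the path. The path has a single stage, with a synchronicity of 0.90 at the transition state. C7-N6 stands at 61% of its change in bond order at the transition state, and N4-N3 stands at 75% of its change in bond order. The two breaking bonds have made 68% of their change in bond order on average. The blind forecast that the transition state would be late holds: the transition state is late.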